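`C/[C:4](C1CC1)=[S+:1]\[O-:8].C[C:3]#[C:2]Br>>C[C@:4]1(C2CC2)[S:1][O:8][C:3](C)=[C:2]1Br`

`C/[C:4](c1c(F)c(F)c(F)c(F)c1F)=[S+:1]\[O-:8].C[C:3]#[C:2]Br>>C[C@@:4]1(c2c(F)c(F)c(F)c(F)c2F)[S:1][O:8][C:3](C)=[C:2]1Br`

Taken from left to right as drawn, the one reaction is a 1,3-dipolar cycloaddition of a sulfine (a thiocarbonyl oxide) to an alkyne and so is the other.

The cyclopropyl member and the pentafluorophenyl member have the same alkyne on the left-hand side: C2 and C3 are joined by a triple bond, C2 carries a bromine atom and C3 a methyl group. Beside it stands a sulfine in which C4 is double-bonded to S1 and S1 is bonded to O8, with a positive formal charge on S1 and a negative one on O8. C4 also carries a methyl group and the group that varies. The right-hand side of each reaction is one neutral molecule with a ring of five atoms, running C4, S1, O8, C3, C2 and back to C4. This molecule has two bonds that the left-hand side lacks: C4-C2 and O8-C3. C4-S1 drops to a single bond, and C2-C3 is a double bond on the right-hand side. Each pair of atoms bonded on the left-hand side is still bonded on the right-hand side, and the two formal charges are gone. The one changed group is the substituent on C4: a three-membered carbon ring in the cyclopropyl member, a six-membered carbon ring bearing five fluorine atoms in the pentafluorophenyl member. On the left-hand side it sits on the carbon atom double-bonded to S1; on the right-hand side it sits on the ring atom C4, bonded to both S1 and C2. On each side it stands directly on an atom whose bonds change.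

For both members the reaction energy is taken between the separate, relaxed molecules of the two sides, right-hand side less left-hand side; structures are not part of the comparison: reactants and products are the gas-phase ones in both media; the level B3LYP-D3(BJ)/def2-SVP and electronic energy are common to the four reaction energies; lower means more negative or less positive, and a lower member is named only where the two differ by more than 1.0 kcal/mol.

The reaction energies in the gas phase are -65.7 kcal/mol (the cyclopropyl member) and -62.4 kcal/mol (the pentafluorophenyl member): a difference of 3.3 kcal/mol, and the cyclopropyl member lies lower.

In a conductor-like polarizable continuum model of acetonitrile the cyclopropyl member shows a reaction energy of -60.6 kcal/mol, the pentafluorophenyl member one of -58.7 kcal/mol: the cyclopropyl member is lower in reaction energy by 1.9 kcal/mol.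

The difference, the pentafluorophenyl member's reaction energy less the cyclopropyl member's, is what a formal exchange would cost or give: the pentafluorophenyl member's reaction forwards together with the cyclopropyl member's backwards.

The cyclopropyl member's reaction energy shifts by +5.1 kcal/mol between the gas phase and the conductor-like model of acetonitrile; the pentafluorophenyl member's shifts by +3.7 kcal/mol; the difference between the two changes by 1.4 kcal/mol, from +3.3 kcal/mol to +1.9 kcal/mol.

Within the class (566 counted pairs from 461 reactions), 0.5 kcal/mol is the median size of a difference's change, 4.7 kcal/mol that of a reaction energy's shift; in eight pairs out of ten the change is 1.0 kcal/mol or less; for the 435 pairs that can be ranked in the gas phase, the ranking in the conductor-like model of acetonitrile is the same in 411, reversed in 1 and too close to call in 23; that count includes this pair.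

For a pair of the class that was not counted, the difference in the conductor-like model of acetonitrile can be put equal to the one in the gas phase, a rule that is off by 1.0 kcal/mol or less eight times out of ten; of the 435 ranked pairs the ranking survives in 411; one reaction energy alone shifts by 4.7 kcal/mol in the median, at least double the 0.5 kcal/mol of a difference; the accuracy of the continuum model is not what these counts test.

For this pair the rule is off by 1.4 kcal/mol, a miss outside the 1.0 kcal/mol that covers eight pairs in ten; and the cyclopropyl member keeps the lower reaction energy from the gas phase to the conductor-like model of acetonitrile.

How often such an estimate holds was counted on some computed cases of the class; for further cases it may hold less often.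

A basis as small as def2-SVP describes oxidised sulfur poorly. With the geometries unchanged, a better level, ωB97M-V/def2-TZVP, gives gas-phase reaction energies of -55.9 kcal/mol for the cyclopropyl member and -53.6 kcal/mol for the pentafluorophenyl member. In acetonitrile, by the same solvent shifts as above, they become -50.8 kcal/mol for the cyclopropyl member and -49.9 kcal/mol for the pentafluorophenyl member, so there the two reaction energies are too close to rank.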